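Student: How high is the barrier when these two molecules close up to a ring, and what does the transition state look like?

Tutor: Let us begin where a forecaster began who saw only the drawn structures. The forecaster thought at once of a cycloaddition between two strongly polarized and complementary molecules. It reasoned that the trifluoromethyl group should pull down the empty orbital of the one molecule, and that the dimethylamino group should push up the filled orbital of the other. The forecaster concluded that a barrier counted from the complex of the two would be low, though it expected the binding of that complex to add something back. On the geometry, the forecaster argued that the bond to the unsubstituted methylene carbon should be the shorter of the two new bonds at the saddle point, and that the bond to the carbon bearing the amino group should be the longer one. Since it expected a low barrier and an exothermic ring closure, the forecaster judged that the transition state should lie early.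

Now the structures themselves, with names for the two molecules: partner A is `C[N-:6][N+:5]#[C:8]C(F)(F)F`, which bears N5, N6 and C8, and partner B is `[CH2:4]=[CH:1]N(C)C`, which bears C1 and C4. The labelled reaction is `C[N-:6][N+:5]#[C:8]C(F)(F)F.CN(C)[CH:1]=[CH2:4]>>CN(C)[C@H:1]1[C:8](C(F)(F)F)=[N:5][N:6](C)[CH2:4]1`. Two new bonds are drawn. C8-C1 forms, and N6-C4 forms. C8 carries the trifluoromethyl group, C1 carries the dimethylamino group, N6 carries a methyl group, and C4 is the methylene end of the alkene. The triple bond C8-N5 drops to a double bond, and the double bond C1-C4 drops to a single bond. The product holds a ring of five atoms, made up of C1, C8, N5, N6 and C4.

The geometry of the saddle point comes next, one bond at a time. The optimised structure has C8-C1 at 2.56 Å at the transition state. For this carbon-carbon contact, the forecast of 2.45 Å for C8-C1 is 0.11 Å shorter than the calculated value and counts as a hit. The other contact, between nitrogen and carbon, appears with N6-C4 at 2.23 Å. The forecast of 2.05 Å for N6-C4 is 0.18 Å shorter than the calculated value. For scale, the finished ring has C8-C1 at 1.53 Å at the product end of the path and N6-C4 at 1.46 Å.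

How far have the bonds come at that point? A convention is needed here: bond orders are Wiberg bond orders in the IAO basis and charges are IAO charges, at B3LYP-D3(BJ)/def2-SVP. By that measure C8-C1 has covered 20% of the way to its product bond order at the transition state, and N6-C4 has covered 29% of the way to its product bond order. Over both, the two forming bonds have made 24% of their change in bond order on average. The bonds that were already there show a bond order of 1.95 for C8-N5 and a bond order of 1.53 for C1-C4. As to the place of the saddle point along the way, the blind forecast that the transition state would be early holds: the transition state is early. The calculation also finds that the path has a single stage.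

You may ask which way the electrons go. The frontier orbitals give one view: the gap from the HOMO of partner A to the LUMO of partner B at B3LYP-D3(BJ)/def2-SVP, 8.1 eV, is larger than the gap from the HOMO of partner B to the LUMO of partner A at B3LYP-D3(BJ)/def2-SVP, 3.8 eV. The charges give another, and by them partner B has given up 0.15 e of charge at the transition state.

That leaves the energy, which was your opening question. A word on how it is counted: barriers are counted from the complex of the two partners; unless something else is named they are given in electronic energy, in the gas phase, at ωB97M-V/def2-TZVP//B3LYP-D3(BJ)/def2-SVP. Several functionals were tried on one set of geometries: on the geometries optimised at B3LYP-D3(BJ)/def2-SVP, the saddle point's and those of the minima on both sides, the barrier in electronic energy above the complex of the two partners in the gas phase comes to 9.0 kcal/mol at B3LYP-D3(BJ)/def2-SVP, 9.0 kcal/mol at PBE0-D3(BJ)/def2-SVP, 9.8 kcal/mol at PBE0-D3(BJ)/def2-TZVP, 12.2 kcal/mol at ωB97X-D/def2-SVP and 12.4 kcal/mol at ωB97M-V/def2-TZVP. From the complex to the ring, the path ends with a reaction energy of -63.7 kcal/mol in electronic energy between the minima at the two ends of the path at ωB97M-V/def2-TZVP//B3LYP-D3(BJ)/def2-SVP in the gas phase. The climb itself comes out as a 12.4 kcal/mol barrier in electronic energy above the complex of the two partners at ωB97M-V/def2-TZVP//B3LYP-D3(BJ)/def2-SVP in the gas phase. Set against that number, the blind forecast of 8.0 kcal/mol for the barrier in electronic energy above the complex of the two partners at ωB97M-V/def2-TZVP//B3LYP-D3(BJ)/def2-SVP in the gas phase lies 4.4 kcal/mol under the calculated value.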